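`C[C@H](Cc1ccccc1)[c:2]1[n:9][s:8][c:6](=O)[o:5]1`

Let us stand at the board and read the ring. It has five members: C2, N9, S8, C6 and O5. C2 is bonded to N9 and O5, and it carries a tertiary carbon that bears a methyl group and a benzyl group. C6 stands between S8 and O5 and bears a carbonyl oxygen. Here is the reaction as drawn: `C[C@H](Cc1ccccc1)[c:2]1[n:9][s:8][c:6](=O)[o:5]1>>C[C@H](Cc1ccccc1)[C:2]#[N+:9][S-:8].O=[C:6]=[O:5]`.

As drawn, from left to right, this step is a loss of carbon dioxide from a 1,3,4-oxathiazol-2-one to a nitrile sulfide.

Reading across the arrow, C2-O5 breaks and S8-C6 breaks. On the right, C2-N9 is drawn as a triple bond, and C6 and O5 stand in the carbon dioxide.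

We take the saddle point and the minima on both sides as optimised at B3LYP-D3(BJ)/def2-SVP in the gas phase. The levels B3LYP/def2-SVP and M06-2X/6-31G(d) are single points on those geometries. How high is the barrier at each of these levels? How far apart do the numbers lie? And what becomes of the reaction energy?

Unless something else is named, an energy here is an electronic energy at B3LYP-D3(BJ)/def2-SVP in the gas phase, and a barrier is counted from the reactant at its lowest located minimum. Our starting number is a barrier in electronic energy above the reactant at its lowest located minimum at B3LYP-D3(BJ)/def2-SVP in the gas phase that comes to 33.2 kcal/mol. Next on the board stands a barrier in electronic energy above the reactant at its lowest located minimum at B3LYP/def2-SVP//B3LYP-D3(BJ)/def2-SVP in the gas phase that comes to 34.8 kcal/mol. The third entry is a barrier in electronic energy above the reactant at its lowest located minimum at M06-2X/6-31G(d)//B3LYP-D3(BJ)/def2-SVP in the gas phase that comes to 40.1 kcal/mol.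

Now the reaction energies, in the same order of levels. We write down a 16.1 kcal/mol reaction energy in electronic energy between the separate, relaxed molecules of the two sides at B3LYP-D3(BJ)/def2-SVP in the gas phase. Beside it goes a 10.5 kcal/mol reaction energy in electronic energy between the separate, relaxed molecules of the two sides at B3LYP/def2-SVP//B3LYP-D3(BJ)/def2-SVP in the gas phase. The third entry in this row is a 20.2 kcal/mol reaction energy in electronic energy between the separate, relaxed molecules of the two sides at M06-2X/6-31G(d)//B3LYP-D3(BJ)/def2-SVP in the gas phase.

Then the shifts in the barrier, measured against the geometry's own level. What does the dispersion term do here? At B3LYP-D3(BJ)/def2-SVP, in electronic energy, the D3(BJ) dispersion term lowers the barrier, counted from the reactant at its lowest located minimum, by 1.7 kcal/mol. And what of the step across to the remaining level? Going from B3LYP-D3(BJ)/def2-SVP to M06-2X/6-31G(d)//B3LYP-D3(BJ)/def2-SVP, in electronic energy in the gas phase, raises the barrier, counted from the reactant at its lowest located minimum, by 6.9 kcal/mol.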